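`O=S(=O)(c1ccccc1)[N:8]=[N+:1]=[N-:7].C[C:3]#[CH:2]`

Two bonds have to be made, N8-C3 and N7-C2. None has to be broken outright: as drawn, N8-N1, N1-N7 and C3-C2 remain, as bonds of the new ring. A sceptic checks that claim against the structures, so here they are: `O=S(=O)(c1ccccc1)[N:8]=[N+:1]=[N-:7].C[C:3]#[CH:2]>>C[c:3]1[n:8](S(=O)(=O)c2ccccc2)[n:1][n:7][cH:2]1`.

As drawn, from left to right, this step is a 1,3-dipolar cycloaddition of an azide to an alkyne.

Take the azide atom by atom. N8 carries the phenylsulfonyl group and is joined to N1. N1 bears the formal positive charge and stands in the middle of the chain. N7 is the terminal nitrogen, bonded to N1 alone, and it bears the formal negative charge. Now the alkyne. C3 carries the methyl group, C2 carries the hydrogen, and a triple bond joins the two carbons. So the new ring runs N8, N1, N7, C2, C3 and back to N8. N8 is bonded to the carbon with the methyl group, and N7 to the carbon with the hydrogen. Count the atoms of the drawn product and every atom of both reactants is still there. The product ring has five atoms, and its drawing shows no formal charges.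

That much the drawing vouches for. Energies and bond orders lie beyond it, and they have to come from a calculation. The setting, unless another is named: electronic energy, B3LYP-D3(BJ)/def2-SVP, the gas phase, with a barrier measured from the complex of the two partners. Throughout, by bond order is meant the Wiberg bond order in the IAO basis.

Take the atom pairs N7 with C2 and N8 with C3: how far apart do they stand on the climb? 26% into the stretch of the path in which the bonds change, the electronic energy at B3LYP-D3(BJ)/def2-SVP in the gas phase stands at 19.7 kcal/mol above the complex of the two partners; N8-C3 is 2.31 Å long (bond order 0.19), N7-C2 is 2.14 Å long (0.29).

Where does the transition state lie? The transition state lies at 29% of the stretch of the path in which the bonds change.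

How high is the barrier? The calculation finds a 19.8 kcal/mol barrier at B3LYP-D3(BJ)/def2-SVP in the gas phase, in electronic energy, above the complex of the two partners. Beside it stands a 23.2 kcal/mol barrier at ωB97M-V/def2-TZVP//B3LYP-D3(BJ)/def2-SVP in the gas phase, in electronic energy, above the complex of the two partners.

How far have the two forming bonds moved at the transition state? At the transition state the two forming bonds stand, on average, at 22% of their change in bond order; under 40% counts as early and over 60% as late, so it is early; the per cent of the stretch measures something else, the place on the way. The path runs in one stage.

What do N7-C2 and N8-C3 look like on the far side of the transition state? 51% into the stretch of the path in which the bonds change, the electronic energy at B3LYP-D3(BJ)/def2-SVP in the gas phase stands at 12.0 kcal/mol above the complex of the two partners; N8-C3 is 2.08 Å long (bond order 0.46), N7-C2 is 1.80 Å long (0.70).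

The path goes on beyond the point at 51% of that stretch: the energy there is still 72.0 kcal/mol above the minimum at the product end of the path. The computed step has a reaction energy of -60.0 kcal/mol at B3LYP-D3(BJ)/def2-SVP in the gas phase, in electronic energy, between the minima at the two ends of the path.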